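Which of the two new bonds runs in front as this pair closes a ring, and how high is the climb? The step as drawn: `Clc1ccccc1[N:7]=[N+:4]=[N-:6].C/[CH:2]=[CH:3]\[N+](=O)[O-]>>C[C@@H:2]1[N:6]=[N:4][N:7](c2ccccc2Cl)[C@@H:3]1[N+](=O)[O-]`. The step drawn here, read from left to right, is a 1,3-dipolar cycloaddition of an azide to an alkene. Partner A is `[N-:6]=[N+:4]=[N:7]c1ccccc1Cl`, which bears N4, N6 and N7, and partner B is `C/[CH:2]=[CH:3]\[N+](=O)[O-]`, which bears C2 and C3.

Reading the drawing: two bonds form, N7-C3 and N6-C2. The product ring holds five atoms: C2, N6, N4, N7 and C3. N7 carries the aryl ring, with chlorine on the ring carbon next door. C3 carries the nitro group and C2 the methyl group, so the two alkene carbons differ. C3-C2 drops to a single bond, and so does N7-N4. Open questions for later me: do the two new bonds grow at one pace, which partner gives electrons, and what does bending each partner cost?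

Start with the geometry. The saddle point has 2.15 Å for N7-C3 and 1.97 Å for N6-C2 at the transition state. On the product side, the same bonds stand at an N7-C3 distance of 1.42 Å at the product end of the path and an N6-C2 distance of 1.48 Å. For the progress of each bond, a convention: by bond order is meant the Wiberg bond order in the IAO basis, by charge the IAO charge, at B3LYP-D3(BJ)/def2-SVP. Counting that way, N7-C3 has covered 31% of the way to its product bond order at the transition state, and N6-C2 has covered 47% of the way to its product bond order. Along the path N6-C2 changes before N7-C3. Which bond carries the motion at the saddle point? There is a single imaginary frequency of 419i cm-1, and of the stretching of the two forming bonds in the imaginary mode, N6-C2 makes up 68%. Is there an intermediate on the way, and where does the saddle point lie between the two ends? The path runs in one stage, and this is an early transition state.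

Before any energies, the convention for these notes: unless the sentence names something else, read every energy as electronic energy at ωB97M-V/def2-TZVP on geometries from B3LYP-D3(BJ)/def2-SVP in the gas phase and every barrier as measured from the separated molecules. Now the electrons: which partner gives them? The frontier orbitals come in here: the gap from the HOMO of partner A to the LUMO of partner B at B3LYP-D3(BJ)/def2-SVP, 4.0 eV, is smaller than the gap from the HOMO of partner B to the LUMO of partner A at B3LYP-D3(BJ)/def2-SVP, 6.7 eV. Tracking the charge itself, partner A has given up 0.03 e of charge at the transition state, and partner B has taken up 0.03 e of charge at the transition state.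

What does bending each partner cost, and what comes back? Split by partner, the 24.5 kcal/mol of electronic energy to distort partner A, the 10.3 kcal/mol of electronic energy to distort partner B and the electronic interaction energy of -24.5 kcal/mol between them add up to the barrier of 10.3 kcal/mol in electronic energy above the separated molecules at B3LYP-D3(BJ)/def2-SVP in the gas phase. For the climb itself, the calculation gives a 16.2 kcal/mol barrier in electronic energy above the separated molecules at ωB97M-V/def2-TZVP//B3LYP-D3(BJ)/def2-SVP in the gas phase. Where does the step end? The calculation closes it with a reaction energy that comes to -36.6 kcal/mol in electronic energy between the separate, relaxed molecules of the two sides at ωB97M-V/def2-TZVP//B3LYP-D3(BJ)/def2-SVP in the gas phase.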